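In the reaction `C[C:1](=[S:4])[O:8][c:9]1cccc(C2CCC2)c1>>C[C:1]([S:4][c:9]1cccc(C2CCC2)c1)=[O:8]`, the reactant `C[C:1](=[S:4])[O:8][c:9]1cccc(C2CCC2)c1` has a methyl group on C1, and C1 is double-bonded to S4 and single-bonded to O8. O8 carries the benzene ring through C9. Both ring carbons next to C9 bear hydrogen, and a cyclobutyl group stands on a ring carbon meta to C9. The step drawn here, read from left to right, is a 1,3 shift of an aryl group from oxygen to sulfur in O-aryl thiono compounds. In the reactant, O8 is the one neighbour of C9 outside the ring. Two bonds change at C9: C9-O8 breaks and C9-S4 forms. At C1, O8-C1 rises to a double bond and C1-S4 drops to a single bond. In the product `C[C:1](=[O:8])[S:4][c:9]1cccc(C2CCC2)c1`, S4 links C1 to C9 through two single bonds, and O8 is a carbonyl oxygen bound to C1 alone. Barriers from the reactant at its lowest located minimum, in electronic energy, in the gas phase, on geometries optimised at B3LYP-D3(BJ)/def2-SVP. Between B3LYP-D3(BJ)/def2-SVP and ωB97M-V/def2-TZVP this step's barrier moves by +1.8 kcal/mol: from 42.3 kcal/mol to 44.1 kcal/mol. The median move among 253 steps of its class computed alike is +1.6 kcal/mol; the middle eight tenths reach from +1.0 kcal/mol to +2.2 kcal/mol: this step lies inside that span. For a next step of this class computed alike, add the class's median to its barrier at B3LYP-D3(BJ)/def2-SVP and allow 0.6 kcal/mol either way for the barrier at ωB97M-V/def2-TZVP: in eight of ten cases or more a counted step stayed within the allowance. The bare distance between this step's two barriers is 1.8 kcal/mol; once the median is added the distance is 0.2 kcal/mol (the sum: 43.9 kcal/mol): within the allowance. The 253 steps counted include this step.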